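`CCO[C:4]1=[CH:7][C@@H:3](c2ccccc2)[S:9](=O)(=O)[CH2:6]1>>CCO[C:4](/[CH:7]=[CH:3]/c1ccccc1)=[CH2:6].O=[S:9]=O`

`N#CC[C:4]1=[CH:7][C@H:3](c2ccccc2)[S:9](=O)(=O)[CH2:6]1>>N#CC[C:4](/[CH:7]=[CH:3]/c1ccccc1)=[CH2:6].O=[S:9]=O`

As drawn, from left to right, either reaction is a cheletropic loss of sulfur dioxide from a 3-sulfolene to a diene.

Both reactions start from the same five-membered ring, built from S9, C3, C7, C4 and C6. S9 is the sulfone sulfur, with two oxygens on it, and it is joined to C3 and C6. C3 carries a phenyl group and one hydrogen, C6 is a methylene carbon, and C7 and C4 are the two carbons of the ring double bond. In both reactions C3-S9 and C6-S9 break, and the sulfur departs from the ring with its two oxygens. No bond forms between atoms that were apart. The four carbons C3, C7, C4 and C6 remain one chain, and its bonds are redrawn: C3-C7 rises to a double bond, C4-C6 rises to a double bond, and C7-C4 drops to a single bond. The one group that is changed sits on C4. In the ethoxy member an ethoxy group is bonded to C4 through its oxygen; in the cyanomethyl member a methylene carbon bearing a cyano group is bonded to C4. C4 itself stands in neither of the breaking bonds. It is bonded to C6, one end of a breaking bond, which places the changed group next to a reacting atom. The products are sulfur dioxide and an open-chain diene, with the phenyl group on C3 at one end of the chain and a methylene end at C6 at the other.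

All barriers here are electronic energies from one level, B3LYP-D3(BJ)/def2-SVP; the geometries come from the gas phase for both media; at 1.0 kcal/mol or less a gap counts as too close to call; both members' barriers are counted from the reactant at its lowest located minimum.

The ethoxy member comes to a barrier of 15.3 kcal/mol in the gas phase, the cyanomethyl member to one of 15.5 kcal/mol: the two lie 0.2 kcal/mol apart, too close to call.

The barriers in a conductor-like polarizable continuum model of acetonitrile are 14.8 kcal/mol for the ethoxy member and 16.4 kcal/mol for the cyanomethyl member, a gap of 1.6 kcal/mol with the ethoxy member as the lower.

Going from the gas phase to the conductor-like model of acetonitrile, the barrier of the ethoxy member moves by -0.5 kcal/mol, that of the cyanomethyl member by +0.9 kcal/mol; the cyanomethyl member's barrier less the ethoxy member's makes a gap of +0.2 kcal/mol before the change and of +1.6 kcal/mol after, a move of 1.4 kcal/mol.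

For the 397 pairs counted in this class, which 293 reactions make up, the sizes of the moves have these medians: 0.9 kcal/mol for a barrier, 0.7 kcal/mol for a gap; for eight of ten gaps the move is 1.5 kcal/mol or less; among the 225 pairs with a called gap in the gas phase the order is the same in the conductor-like model of acetonitrile for 173, the other way round for 1 and too close to call for 51; this pair is one of those counted.

For a further pair of this class, carry the gap over from the gas phase to the conductor-like model of acetonitrile unchanged and allow 1.5 kcal/mol, which covers eight cases of ten; a single barrier moves further, though by less than twice as much: 0.9 kcal/mol in the median against 0.7 kcal/mol; how true the continuum model is lies outside these numbers.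

With 1.4 kcal/mol, the move of this pair's gap lies within the 1.5 kcal/mol that eight of ten keep; the order of the two is too close to call in the gas phase and called in the conductor-like model of acetonitrile, with the ethoxy member the lower.

How often such an estimate holds was counted on some computed cases of the class; for further cases it may hold less often.

With the geometries unchanged, a better level, ωB97M-V/def2-TZVP, gives gas-phase barriers of 29.5 kcal/mol for the ethoxy member and 29.1 kcal/mol for the cyanomethyl member.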